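Exam question: what does "the barrier" of this one step mean, given that a single saddle point can be quoted as several correct numbers?

Answer. In `C[C:8]([N+](=O)[O-])=[CH2:3]`, C8 carries a methyl group and a nitro group, and C3 is the methylene end of the double bond C3-C8. In `Clc1ccc([C:10](=[O:7])[O:2][OH:9])cc1`, O9 carries H9 and is joined through O2 to the carbonyl carbon C10, which also holds O7 and a benzene ring with a chlorine atom opposite. The two molecules react as `C[C:8]([N+](=O)[O-])=[CH2:3].Clc1ccc([C:10](=[O:7])[O:2][OH:9])cc1>>C[C@:8]1([N+](=O)[O-])[CH2:3][O:9]1.Clc1ccc([C:10]([OH:7])=[O:2])cc1`. The step drawn here, read from left to right, is an epoxidation of an alkene by a peracid (the Prilezhaev reaction).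

Three bonds form, C3-O9, C8-O9 and H9-O7, and two break, O9-H9 and O9-O2. C3-C8 drops to a single bond. O2-C10 rises to a double bond, and C10-O7 drops to a single bond. The product `C[C@]1([N+](=O)[O-])CO1` has a three-membered ring, and the other product is the acid `O=C(O)c1ccc(Cl)cc1`.

Three questions are open. How high is the barrier? From which starting point is it counted? What happens to the number when the same structures are taken to other levels of theory?

Read every energy as electronic energy at ωB97M-V/def2-TZVP on geometries from B3LYP-D3(BJ)/def2-SVP in the gas phase unless the sentence names something else, and every barrier as measured from the separated molecules. On this convention the calculation arrives at a barrier of 27.7 kcal/mol at ωB97M-V/def2-TZVP//B3LYP-D3(BJ)/def2-SVP in the gas phase, in electronic energy, above the separated molecules.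

The separated molecules are one possible zero. The two partners also form a complex, and that minimum at the reactant end of the path is a second zero. Counted from there, the same saddle point carries a barrier of 31.7 kcal/mol at ωB97M-V/def2-TZVP//B3LYP-D3(BJ)/def2-SVP in the gas phase, in electronic energy, above the complex of the two partners.

The distance between the two zeros can also be read at the level of the geometries themselves. Counted from the complex of the two partners the barrier in electronic energy at B3LYP-D3(BJ)/def2-SVP in the gas phase is 6.1 kcal/mol higher than counted from the separated molecules. One caution: in a basis of this size each partner borrows the other's basis functions once the two are close, which lowers the complex and the transition state by a few kcal/mol against the separated molecules (basis-set superposition).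

The remaining question concerns the level of theory, and here the structures stay fixed while only the energy evaluation changes. The barrier in electronic energy above the separated molecules in the gas phase, always with the saddle point and the minima on both sides as optimised at B3LYP-D3(BJ)/def2-SVP, comes to 16.1 kcal/mol at B3LYP-D3(BJ)/def2-SVP, 31.6 kcal/mol at M06-2X/def2-TZVP, 19.1 kcal/mol at PBE0-D3(BJ)/def2-SVP, 20.6 kcal/mol at PBE0-D3(BJ)/def2-TZVP and 27.7 kcal/mol at ωB97M-V/def2-TZVP.

Each of these can be set against the level that supplied the geometries. From B3LYP-D3(BJ)/def2-SVP to M06-2X/def2-TZVP//B3LYP-D3(BJ)/def2-SVP the barrier, counted from the separated molecules, rises by 15.5 kcal/mol; both barriers are in electronic energy in the gas phase. In the second comparison, from B3LYP-D3(BJ)/def2-SVP to PBE0-D3(BJ)/def2-SVP//B3LYP-D3(BJ)/def2-SVP the barrier, counted from the separated molecules, rises by 3.0 kcal/mol; both barriers are in electronic energy in the gas phase. In the third, from B3LYP-D3(BJ)/def2-SVP to PBE0-D3(BJ)/def2-TZVP//B3LYP-D3(BJ)/def2-SVP the barrier, counted from the separated molecules, rises by 4.5 kcal/mol; both barriers are in electronic energy in the gas phase.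

Where does the step lead once the saddle point is passed?

The step has a -56.5 kcal/mol reaction energy at ωB97M-V/def2-TZVP//B3LYP-D3(BJ)/def2-SVP in the gas phase, in electronic energy, between the minima at the two ends of the path.

The path shows a -56.2 kcal/mol reaction energy at B3LYP-D3(BJ)/def2-SVP in the gas phase, in electronic energy, between the minima at the two ends of the path.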